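I begin with the bonds that form and break, and I set the whole step down first: `[CuH:4]<-1(<-[C:3]2N(c3c(cc(cc3C)C)C)CCN2c2c(cc(C)cc2C)C)<-[CH:1](=[CH2:5]1)C(=O)N1[C@H](c2cncn2C)CCCC1>>[Cu:4](<-[C:3]1N(c2c(cc(cc2C)C)C)CCN1c1c(C)cc(cc1C)C)[C@@H:1](C(=O)N1CCCC[C@H]1c1n(C)cnc1)[CH3:5]`. By the drawing, C5-H4 forms while Cu4-H4 and Cu4-C5 break. I picture H4 travelling from Cu4 to C5. What happens here is an insertion of an alkene into a copper-hydrogen bond that leaves copper on the inner carbon. I read the metal next. In the starting complex Cu4 carries a dimesityl imidazolidinylidene carbene. C3 is the carbene carbon, and Cu4 also holds H4 and the alkene C1-C5 side-on. C1 carries an amide, and the amide nitrogen sits in a saturated six-membered ring. That ring bears a methylated five-membered ring with two nitrogens. In the end drawing C5 is a methyl carbon, and C1 keeps the amide and holds Cu4. Now I turn to what the drawing leaves open. Which way does the hydrogen add across the alkene? The drawing set the direction of addition, the calculation did not choose it, and the direction that puts Cu4 on C5 is not told here. Does another group of the molecule compete? No other reactive group of the molecule was tested. What comes before and after this step? The remaining steps of the cycle were left out. Which spin state do I take? All three points were treated as singlets. Where do my figures come from? Both geometries and energies come from OrbMol v2, which is a neural network potential; OrbMol v2 imitates ωB97M-V/def2-TZVPD, and a small network taught at this level on similar steps corrected geometries and energies alike. I walk the three points now. Does H4 leave Cu4 before it reaches C5? In the starting form Cu4-H4 is 1.55 Å, at the top of the barrier 1.56 Å. At the top of the barrier C5-H4 is 1.73 Å, in the final form 1.09 Å. When does C5 come away from copper? In the starting form Cu4-C5 is 1.99 Å, at the top of the barrier 1.99 Å, in the final form 2.86 Å. What happens to the alkene bond along the way? C1-C5 is 1.39 Å in the starting form, 1.44 Å at the top of the barrier and 1.53 Å in the final form. What holds copper at the end? Cu4-C1 is 1.97 Å in the final form. Does the carbene stay on the metal? At the top of the barrier Cu4-C3 is 1.91 Å, in the final form 1.93 Å. Then I turn to the energies. Gas-phase electronic energy is meant, counted from the starting form. The path climbs to a saddle point 5.2 kcal/mol above the start. The barrier comes from one initial conformer. How far down does the path finish? The step ends 27.2 kcal/mol below its start. That end point leaves a return barrier of 32.4 kcal/mol. I add one last note to my page. The electronic energies hold no zero-point energy, while a hydrogen moves in this step.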